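The forecaster thought at once of a dipole adding across a triple bond in a single event. Let us put the drawing on the board before we follow that thought. The reaction is `[CH:7]#[N+:1][NH-:4].CCOC(=O)[C:2]#[CH:6]>>CCOC(=O)[c:2]1[nH:4][n:1][cH:7][cH:6]1`, and partner A is `[CH:7]#[N+:1][NH-:4]`, which bears N1, N4 and C7, and partner B is `[CH:6]#[C:2]C(=O)OCC`, which bears C2 and C6. From the drawing alone we read two new bonds: C7-C6 forms, N4-C2 forms, and a five-membered ring with two adjacent nitrogens results. The ethyl ester group sits on C2, and C6 bears a hydrogen.

Now the reasoning from the structures. The forecaster reasoned that the carbon end of the dipole should be its nucleophilic end. It reasoned that the ester group should make the remote alkyne carbon the electrophilic one. The contact between these two carbons was therefore expected to be the tighter of the two at the saddle point, and the contact from nitrogen to the ester-bearing carbon was expected to be the longer. On the barrier, the forecaster argued that both molecules should need little bending. It thought that the ester group should pull the accepting orbital of the alkyne down, and that an unsubstituted dipole should be reactive. The climb was expected to be easier than for a plain alkyne. The forecaster assumed that the ring closure should release much energy, so it expected a transition state close to the reactants, with both new contacts still long.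

We turn to the calculation, geometry before energy. At the optimised saddle point the reacting atoms form a ring of five atoms, and the path runs in one stage. The carbon-carbon contact comes out as a C7-C6 distance of 2.26 Å at the transition state. On this length, the forecast of 2.15 Å for C7-C6 came out 0.11 Å too short, which counts as a hit. For scale, the same pair of atoms ends at a C7-C6 distance of 1.41 Å at the product end of the path. The other contact is next, and the saddle point has an N4-C2 distance of 2.50 Å at the transition state. The forecast of 2.55 Å for N4-C2 came out 0.05 Å too long, which counts as a hit. This pair finishes at an N4-C2 distance of 1.36 Å at the product end of the path.

How do the two stretches share the motion over the top? The structure has a single imaginary frequency of 387i cm-1, and in it C7-C6 makes up 77% of the stretching of the two forming bonds in the imaginary mode.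

How high is the saddle point? A word on conventions is due here: energies are given in electronic energy at ωB97X-D/def2-TZVP//B3LYP-D3(BJ)/def2-SVP in the gas phase, unless something else is named, and a barrier is counted from the separated molecules. We then find a barrier in electronic energy above the separated molecules at ωB97X-D/def2-TZVP//B3LYP-D3(BJ)/def2-SVP in the gas phase that comes to 6.6 kcal/mol. As for that height, the blind forecast of 11.5 kcal/mol for the barrier in electronic energy above the separated molecules at ωB97X-D/def2-TZVP//B3LYP-D3(BJ)/def2-SVP in the gas phase came out 4.9 kcal/mol too high. The whole step comes with a -119.0 kcal/mol reaction energy in electronic energy between the separate, relaxed molecules of the two sides at ωB97X-D/def2-TZVP//B3LYP-D3(BJ)/def2-SVP in the gas phase.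

What do the electrons do on the way up? In what comes now, bond orders are Wiberg bond orders in the IAO basis and charges are IAO charges, at B3LYP-D3(BJ)/def2-SVP. Between the partners, partner A has given up 0.12 e of charge at the transition state. The frontier orbitals can be set beside this: the gap from the HOMO of partner A to the LUMO of partner B at B3LYP-D3(BJ)/def2-SVP, 5.2 eV, is smaller than the gap from the HOMO of partner B to the LUMO of partner A at B3LYP-D3(BJ)/def2-SVP, 7.1 eV.

Where on the way from reactants to product does the saddle point stand? The new bonds are counted like this: C7-C6 has covered 19% of the way to its product bond order at the transition state, and N4-C2 has covered 13% of the way to its product bond order. The computed average says that on average the two forming bonds stand at 16% of their change in bond order. Concerning the position along the path, the blind forecast that the transition state would be early holds: the transition state is early.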